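The bonds to be made and broken, named by their atom labels, all lie in this scheme: `CC[c:2]1[n:6][n:8][n:5](-c2ccccc2)[n:7]1>>CC[C:2]#[N+:7][N-:5]c1ccccc1.[N:6]#[N:8]`. The step drawn here, read from left to right, is a loss of dinitrogen from a 2,5-disubstituted tetrazole to a nitrile imine. C2-N6 and N5-N8 are the two bonds that break. The starting material is a five-membered ring of one carbon and four nitrogens, drawn with no formal charge, and it bears two groups. Going round the ring from the carbon, the atoms run C2, N6, N8, N5, N7, and N7 closes the ring back onto C2. C2 bears an ethyl group, attached through its methylene end, and has no hydrogen of its own. N5 bears a phenyl group, attached through a ring carbon. N6, N7 and N8 bear no substituent. N7 is the ring nitrogen bonded to both C2 and N5. Each breaking bond joins one of the substituted ring atoms to one of the departing nitrogens: C2-N6 ties the carbon to N6, and N5-N8 ties the phenyl-bearing nitrogen to N8. N6 and N8 are neighbours in the ring, and they leave as one molecule. Every bond that changes lies inside the ring, and the carbons of the ethyl and phenyl groups carry no labels. One molecule goes in and two come out. The first product is dinitrogen, with N8-N6 drawn as a triple bond. The second is an open chain with C2-N7 drawn as a triple bond, a formal positive charge on N7 and a formal negative charge on N5, the atoms that keep their link to each other. Both barriers count from the reactant at its lowest located minimum, at B3LYP-D3(BJ)/def2-SVP in the gas phase, with geometries and harmonic frequencies of that level; in this class one molecule passes through the saddle point. The energy that vibrations keep at absolute zero, the zero-point energy, differs between starting point and saddle point: that difference is added. In electronic energy 38.8 kcal/mol, with zero-point energy 35.1 kcal/mol: this reaction's correction comes to -3.7 kcal/mol. 197 reactions of the class are counted: their median correction is -3.7 kcal/mol, and four of five run from -3.9 kcal/mol to -3.6 kcal/mol. For a further reaction of the class: its electronic barrier less 3.7 kcal/mol, margin 0.2 kcal/mol: enough in at least four of five counted reactions. For this reaction the median correction gives 35.1 kcal/mol, the computed barrier 35.1 kcal/mol: a gap of 0.0 kcal/mol, inside the margin.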